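`C[C@]1(C=O)C[C@:2]2(C)[N:4]=[N:5][C@H:7]1[N:8]=[N:9]2`

A methyl group sits on C2 and a single hydrogen on C7 in the reaction drawn as `C[C@]1(C=O)C[C@:2]2(C)[N:4]=[N:5][C@H:7]1[N:8]=[N:9]2>>C[C@]1(C=O)C[C:2](C)=[N:4][N:5]=[CH:7]1.[N:8]#[N:9]`. Next to C7 stands a quaternary carbon that bears a further methyl group and a formyl group; next to C2 stands a methylene group, and that methylene is bonded to the quaternary carbon. C2 and C7 are the two bridgeheads of a bicyclic skeleton with three bridges of two atoms each: N4 and N5 make up one, N8 and N9 another, and the methylene with the quaternary carbon the third. Each nitrogen bridge carries a double bond between its two atoms and links C2 to C7. The formyl group is a substituent on the carbon bridge, and its carbon-oxygen double bond is drawn alike on both sides of the arrow.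

Reading from left to right, the bridge of N8 and N9 leaves the molecule as `[N:8]#[N:9]`, and the other two bridges remain as the six-membered ring of `C[C:2]1=[N:4][N:5]=[CH:7][C@@](C)(C=O)C1`. Two bonds break, C2-N9 and N8-C7, and these are the only connections lost. No new connection between atoms appears: every bond of the two products already links the same pair of atoms in the reactant. The remaining changes are changes of bond order. C2-N4 and C7-N5 each rise to a double bond, N5-N4 drops to a single bond, and N9-N8 rises to a triple bond. C2 and C7 each go from four neighbours to three. The two breaking bonds end on carbons with different substituents: a methyl group and the methylene on C2, a hydrogen and the quaternary carbon on C7. The drawn structures are silent on the timing of these bond changes, and that question stays open here. What remains to ask of the calculation is the height of the barrier.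

Each number in a solvent rests on single points at the gas-phase geometries, in electronic energy at B3LYP-D3(BJ)/def2-SVP, and is set against the gas phase; the barrier is counted from the minimum at the reactant end of the path; up to 0.5 kcal/mol counts as about the same. The step passes through one saddle point between the bicyclic reactant and the two products. The calculation finds a barrier of 9.4 kcal/mol in the gas phase for this step. In acetonitrile the conductor-like model leaves the barrier unchanged to the tenth of a kcal/mol and SMD raises it by 0.3 kcal/mol: both count as about the same as in the gas phase. In toluene the conductor-like model raises the barrier by 0.1 kcal/mol and SMD raises it by 0.2 kcal/mol: both count as about the same as in the gas phase. Between the two solvents in the conductor-like model the barrier differs by 0.1 kcal/mol, which counts as about the same. By charge is meant the IAO charge. The labelled atoms are the bridgehead carbons C2 and C7 and the four bridge nitrogens N4, N5, N8 and N9; at them C2-N9 and N8-C7 break, C2-N4 and C7-N5 each rise to a double bond, N5-N4 drops to a single bond and N9-N8 rises to a triple bond. The labelled atoms bear about as much charge, whatever its sign, at the transition state as at the reactant end of the path. Of every 100 steps computed alike whose labelled atoms bear about as much charge, signs aside, at the transition state, acetonitrile in the conductor-like model lowers the barrier in 51, leaves it about the same in 33 and raises it in 16: this step is one of the 33 with about the same barrier; in SMD acetonitrile leaves this step's barrier about the same.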